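Let us put the reaction on the board: `COC(=O)[N:3]=[N+:9]=[N-:2].C1COC([C:6]#[CH:1])O1>>COC(=O)[n:3]1[n:9][n:2][c:6](C2OCCO2)[cH:1]1`.

The forecaster thought first of the ester group on N3, which should leave the azide electron-poor and lower its empty orbital. Donation from the alkyne into the azide should then be the main interaction.

As drawn, from left to right, this step is a 1,3-dipolar cycloaddition of an azide to an alkyne.

Partner A is `COC(=O)[N:3]=[N+:9]=[N-:2]`, which bears N2, N3 and N9, and partner B is `[CH:1]#[C:6]C1OCCO1`, which bears C1 and C6.

Let us read the drawing together. N3 carries the ester group, N2 is the terminal nitrogen, and N9 sits between them. On the other molecule, C1 is the terminal carbon with its hydrogen, and C6 carries the acetal ring. Across the arrow two bonds form, N3-C1 and N2-C6. The product is a five-membered ring of three nitrogens and two carbons.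

Now we follow the forecast along these atoms. The forecaster reasoned, mistakenly, that N3 beside the carbonyl would be the more electrophilic end of the dipole, and that N2 would be the more nucleophilic end; in an azide the substituted nitrogen is the nucleophilic end and the terminal nitrogen the electrophilic one. The forecaster also reasoned that C1 would hold the larger share of the filled orbital and stand exposed. C6 with its acetal ring was thought to be less exposed and less nucleophilic. On those premises, the pairing of N3 with C1 should run ahead. The forecaster expected N3-C1 to be the shorter forming bond at the transition state, with N2-C6 the longer one.

For the barrier, the forecaster reasoned that two linear fragments would have to bend, and that the reward of the ring would arrive only past the saddle point. The ester should help somewhat, while the acetal would do little for the alkyne. Counting from a loosely bound complex would add a penalty in entropy and distortion. The forecaster concluded with one figure for the barrier. The forecaster judged that both forming bonds would still be long and the triple bond would have only begun to bend, and that the transition state would be central.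

Now we go to the calculation and take the two new bonds at the saddle point. The optimised structure has an N3-C1 distance of 2.21 Å at the transition state. The forecast of 2.15 Å for N3-C1 came out 0.06 Å too short, which counts as a hit. For the other new bond we read an N2-C6 distance of 2.15 Å. The forecast of 2.30 Å for N2-C6 came out 0.15 Å too long, which counts as a hit. Placed next to each other, N2-C6 at the transition state, 2.15 Å, is shorter than N3-C1, 2.21 Å. The forecast that N3-C1 would be the shorter forming bond does not hold. At the other end of the path the product has an N3-C1 distance of 1.37 Å at the product end of the path and an N2-C6 distance of 1.37 Å.

What about the frontier orbitals of the two partners? Partner B brings the HOMO of partner B at -7.3 eV at B3LYP-D3(BJ)/def2-SVP, and partner A brings the LUMO of partner A at -1.5 eV at B3LYP-D3(BJ)/def2-SVP. The other pairing has the HOMO of partner A at -8.1 eV at B3LYP-D3(BJ)/def2-SVP and the LUMO of partner B at 0.6 eV at B3LYP-D3(BJ)/def2-SVP. The gap from the HOMO of partner A to the LUMO of partner B at B3LYP-D3(BJ)/def2-SVP, 8.7 eV, is larger than the gap from the HOMO of partner B to the LUMO of partner A at B3LYP-D3(BJ)/def2-SVP, 5.8 eV.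

We need one more convention for what comes now: the bond orders are of Wiberg's kind, in the IAO basis and the charges are IAO charges, at B3LYP-D3(BJ)/def2-SVP. Between the partners, partner A has taken up 0.06 e of charge at the transition state, and partner B has given up 0.06 e of charge at the transition state. Let us look at the atoms that meet. For N3 we have a charge of -0.29 e on N3 at the reactant end of the path, and then a charge of -0.22 e on N3 at the transition state. For C1 we have a charge of -0.21 e on C1 at the reactant end of the path, and then a charge of -0.16 e on C1 at the transition state. For N2 we have a charge of -0.12 e on N2 at the reactant end of the path, and then a charge of -0.10 e on N2 at the transition state. For C6 we have a charge of -0.05 e on C6 at the reactant end of the path, and then a charge of -0.08 e on C6 at the transition state.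

Next we want the height of the climb, and we fix our terms: what follows is free energy (low modes after Grimme, 1 atm) at ωB97M-V/def2-TZVP on geometries from B3LYP-D3(BJ)/def2-SVP in the gas phase, with each barrier counted from the complex of the two partners, wherever nothing else is named. The calculation gives a barrier of 25.8 kcal/mol at ωB97M-V/def2-TZVP//B3LYP-D3(BJ)/def2-SVP in the gas phase, in free energy (low modes after Grimme, 1 atm), above the complex of the two partners. The blind forecast of 27.0 kcal/mol for the barrier in free energy (low modes after Grimme, 1 atm) above the complex of the two partners at ωB97M-V/def2-TZVP//B3LYP-D3(BJ)/def2-SVP in the gas phase came out 1.2 kcal/mol too high, which counts as a hit. For the step as a whole we have a reaction energy of -57.0 kcal/mol at ωB97M-V/def2-TZVP//B3LYP-D3(BJ)/def2-SVP in the gas phase, in free energy (low modes after Grimme, 1 atm), between the minima at the two ends of the path. The path runs in one stage.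

How much bonding is there at the saddle point? The new contacts show N3-C1 with a bond order of 0.26 at the transition state and N2-C6 with a bond order of 0.30. Inside the partners we find N9-N2 with a bond order of 2.18 and C1-C6 with a bond order of 2.54. Turning to progress, N3-C1 has made 22% of its change in bond order, and N2-C6 has made 23% of its change in bond order. On average the two forming bonds stand at 22% of their change in bond order. N2-C6 and N3-C1 are about equally far along at the transition state. The blind forecast that the transition state would be central does not hold: this is an early transition state.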